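One bond has to break in `CC(=O)N(C)[C:4]1=[CH:1][CH:7]=[CH:2][CH2:3][S:6]1>>CC(=O)N(C)[C:4](/[CH:1]=[CH:7]\[CH:2]=[CH2:3])=[S:6]`: S6-C3, the link between sulfur and the saturated ring carbon, and no bond forms between atoms that were unbonded. The ring as drawn has six atoms, S6, C3, C2, C7, C1 and C4, and C4 also carries the nitrogen with its methyl and acetyl groups. Every other change is a shift of double bonds along the chain. S6-C4 rises to a double bond. C3-C2 rises to a double bond, and C7-C1 rises to a double bond as well. C2-C7 drops to a single bond, and C1-C4 drops to a single bond. The ring holds two double bonds between its atoms as drawn, and the open chain holds three along S6, C4, C1, C7, C2 and C3, while the acetyl carbonyl group stands unchanged on both sides. The step drawn here, read from left to right, is a six-electron ring opening of a 2H-thiopyran, in which the bond from sulfur to the saturated ring carbon breaks, to an open-chain thiocarbonyl compound with a cis middle double bond.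

The saddle point and the minima on both sides were optimised at B3LYP-D3(BJ)/def2-SVP in the gas phase, and each further level named below is a single point on those structures. Three questions are open. How high is the barrier to breaking S6-C3? How far does that number differ from level to level? What energy separates the ring from the open chain? Unless something else is named, an energy here is an electronic energy at B3LYP-D3(BJ)/def2-SVP in the gas phase and a barrier is counted from the reactant at its lowest located minimum. The starting figure is a barrier of 26.2 kcal/mol at B3LYP-D3(BJ)/def2-SVP in the gas phase, in electronic energy, above the reactant at its lowest located minimum. The first single point yields a barrier of 30.3 kcal/mol at PBE0-D3(BJ)/def2-SVP//B3LYP-D3(BJ)/def2-SVP in the gas phase, in electronic energy, above the reactant at its lowest located minimum. Next comes a barrier of 30.6 kcal/mol at M06-2X/6-311+G(d,p)//B3LYP-D3(BJ)/def2-SVP in the gas phase, in electronic energy, above the reactant at its lowest located minimum. The third single point yields a barrier of 33.0 kcal/mol at ωB97X-D/def2-TZVP//B3LYP-D3(BJ)/def2-SVP in the gas phase, in electronic energy, above the reactant at its lowest located minimum.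

Now the two minima, taken in the same sequence of levels. The structures on either side of the saddle point are separated by a reaction energy of 11.2 kcal/mol at B3LYP-D3(BJ)/def2-SVP in the gas phase, in electronic energy, between the reactant and the product, each at its lowest located minimum. The first single point yields a reaction energy of 16.2 kcal/mol at PBE0-D3(BJ)/def2-SVP//B3LYP-D3(BJ)/def2-SVP in the gas phase, in electronic energy, between the reactant and the product, each at its lowest located minimum. Next comes a reaction energy of 12.8 kcal/mol at M06-2X/6-311+G(d,p)//B3LYP-D3(BJ)/def2-SVP in the gas phase, in electronic energy, between the reactant and the product, each at its lowest located minimum. The third single point yields a reaction energy of 14.8 kcal/mol at ωB97X-D/def2-TZVP//B3LYP-D3(BJ)/def2-SVP in the gas phase, in electronic energy, between the reactant and the product, each at its lowest located minimum.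

How far, then, does each single point stand from the barrier at the level of the optimisation? Going from B3LYP-D3(BJ)/def2-SVP to PBE0-D3(BJ)/def2-SVP//B3LYP-D3(BJ)/def2-SVP, in electronic energy in the gas phase, raises the barrier, counted from the reactant at its lowest located minimum, by 4.1 kcal/mol. Then, going from B3LYP-D3(BJ)/def2-SVP to M06-2X/6-311+G(d,p)//B3LYP-D3(BJ)/def2-SVP, in electronic energy in the gas phase, raises the barrier, counted from the reactant at its lowest located minimum, by 4.4 kcal/mol. For the third single point, going from B3LYP-D3(BJ)/def2-SVP to ωB97X-D/def2-TZVP//B3LYP-D3(BJ)/def2-SVP, in electronic energy in the gas phase, raises the barrier, counted from the reactant at its lowest located minimum, by 6.8 kcal/mol.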